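`[CH:7]#[N+:9][NH-:1].N#CC[C:4]1=[CH:2]CCCC1`

Two bonds have to be made, C7-C2 and N1-C4, and we can write them on the board in the reaction as drawn: `[CH:7]#[N+:9][NH-:1].N#CC[C:4]1=[CH:2]CCCC1>>N#CC[C@@:4]12CCCC[C@@H:2]1[CH:7]=[N:9][NH:1]2`. On the left stand two separate molecules. No bond has to break outright: C2-C4 drops to a single bond, and C7-N9, drawn triple on the left, stands double on the right. C7 carries one hydrogen, N9 carries the formal positive charge, and N1 carries the formal negative charge and one hydrogen. In the six-membered ring of the partner, C4 bears the cyanomethyl group and C2 bears one hydrogen. On the right, C2 and C4 are shared by two rings, so a new five-membered ring of C7, N9, N1, C4 and C2 is fused to the six-membered one.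

As drawn, from left to right, this step is a 1,3-dipolar cycloaddition of a nitrile imine to an alkene.

We follow one saddle point, where the reacting atoms form a ring of five atoms. The saddle point and the minima on both sides are optimised at B3LYP-D3(BJ)/def2-SVP, and every other level we meet here is a single point on those structures. How high does the saddle point stand at the level of its own optimisation? What does each other level do to that number, and in which direction? And what becomes of the energy of the whole step?

What follows is electronic energy at B3LYP-D3(BJ)/def2-SVP in the gas phase, with each barrier counted from the separated molecules, wherever nothing else is named.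

We begin with a change of basis set alone. Going from B3LYP-D3(BJ)/def2-SVP to B3LYP-D3(BJ)/def2-TZVP//B3LYP-D3(BJ)/def2-SVP, in electronic energy in the gas phase, raises the barrier, counted from the separated molecules, by 2.7 kcal/mol. Now we change the functional, with two basis sets in turn. Going from B3LYP-D3(BJ)/def2-SVP to M06-2X/6-31G(d)//B3LYP-D3(BJ)/def2-SVP, in electronic energy in the gas phase, raises the barrier, counted from the separated molecules, by 1.6 kcal/mol, and going from B3LYP-D3(BJ)/def2-SVP to M06-2X/def2-TZVP//B3LYP-D3(BJ)/def2-SVP, in electronic energy in the gas phase, raises the barrier, counted from the separated molecules, by 5.6 kcal/mol. One further functional remains on our board. Going from B3LYP-D3(BJ)/def2-SVP to ωB97X-D/def2-TZVP//B3LYP-D3(BJ)/def2-SVP, in electronic energy in the gas phase, raises the barrier, counted from the separated molecules, by 5.9 kcal/mol.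

With the shifts written down, we turn to the barriers themselves, in the same order. One set of structures, the saddle point and the minima on both sides as optimised at B3LYP-D3(BJ)/def2-SVP, gives a barrier in electronic energy above the separated molecules in the gas phase of 6.3 kcal/mol at B3LYP-D3(BJ)/def2-SVP, 9.0 kcal/mol at B3LYP-D3(BJ)/def2-TZVP, 7.9 kcal/mol at M06-2X/6-31G(d), 11.9 kcal/mol at M06-2X/def2-TZVP and 12.2 kcal/mol at ωB97X-D/def2-TZVP.

Now the whole step, from the two separate molecules to the fused bicyclic product, again in the same order. We start with a reaction energy that comes to -62.7 kcal/mol between the separate, relaxed molecules of the two sides, in electronic energy at B3LYP-D3(BJ)/def2-SVP in the gas phase. Next on the board comes a reaction energy that comes to -55.9 kcal/mol between the separate, relaxed molecules of the two sides, in electronic energy at B3LYP-D3(BJ)/def2-TZVP//B3LYP-D3(BJ)/def2-SVP in the gas phase. Then we write a reaction energy that comes to -72.2 kcal/mol between the separate, relaxed molecules of the two sides, in electronic energy at M06-2X/6-31G(d)//B3LYP-D3(BJ)/def2-SVP in the gas phase. Beneath it goes a reaction energy that comes to -64.4 kcal/mol between the separate, relaxed molecules of the two sides, in electronic energy at M06-2X/def2-TZVP//B3LYP-D3(BJ)/def2-SVP in the gas phase. We close the column with a reaction energy that comes to -65.1 kcal/mol between the separate, relaxed molecules of the two sides, in electronic energy at ωB97X-D/def2-TZVP//B3LYP-D3(BJ)/def2-SVP in the gas phase.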